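The bonds to be made and broken in `Fc1cc(F)cc([CH2:1][OH:4])c1.COC[CH:8]=[O:2]>>Fc1cc(F)cc([CH:1]=[O:4])c1.COC[CH2:8][OH:2]` are four, all of them to hydrogen: H1-C8 and H4-O2 form, while H1-C1 and O4-H4 break. As drawn, from left to right, this step is an uncatalysed transfer of two hydrogens from an alcohol to a carbonyl group.

Reading the two sides, H1 starts on C1, the carbon that carries the benzene ring with its two fluorines, and ends on C8, the carbonyl carbon of the partner with the methoxy group. H4 starts on O4 and ends on O2. Two further changes can be read from the drawing. C1-O4 rises to a double bond, and C8-O2 drops to a single bond.

The saddle point and the minima on both sides were optimised at B3LYP-D3(BJ)/def2-SVP, and every other level named below is a single point on those structures. How high is the barrier at each level? What does the reaction energy come to at each? And how many kcal/mol separate each barrier from the one at the geometry's own level?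

For the energies that open the account, here the level is B3LYP-D3(BJ)/def2-SVP in the gas phase, energies are told in electronic energy and a barrier is measured from the separated molecules, save where something else is named. On that footing the step has a barrier that comes to 15.6 kcal/mol in electronic energy above the separated molecules at B3LYP-D3(BJ)/def2-SVP in the gas phase. The next single point keeps the basis set and omits the dispersion term, and it gives a barrier that comes to 19.9 kcal/mol in electronic energy above the separated molecules at B3LYP/def2-SVP//B3LYP-D3(BJ)/def2-SVP in the gas phase. Then the dispersion term returns and the basis set is exchanged, which brings a barrier that comes to 18.7 kcal/mol in electronic energy above the separated molecules at B3LYP-D3(BJ)/6-31G(d)//B3LYP-D3(BJ)/def2-SVP in the gas phase. Another exchange of basis set brings a barrier that comes to 20.2 kcal/mol in electronic energy above the separated molecules at B3LYP-D3(BJ)/def2-TZVP//B3LYP-D3(BJ)/def2-SVP in the gas phase. The series closes with a level that carries a name of its own, and there the step has a barrier that comes to 24.0 kcal/mol in electronic energy above the separated molecules at M06-2X/6-311+G(d,p)//B3LYP-D3(BJ)/def2-SVP in the gas phase.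

Now the reaction energies, for the products `O=Cc1cc(F)cc(F)c1` and `COCCO`. The geometry's own level yields a -6.9 kcal/mol reaction energy in electronic energy between the separate, relaxed molecules of the two sides at B3LYP-D3(BJ)/def2-SVP in the gas phase. The single point that omits the dispersion term yields a -7.3 kcal/mol reaction energy in electronic energy between the separate, relaxed molecules of the two sides at B3LYP/def2-SVP//B3LYP-D3(BJ)/def2-SVP in the gas phase. The two exchanged basis sets yield a -7.5 kcal/mol reaction energy in electronic energy between the separate, relaxed molecules of the two sides at B3LYP-D3(BJ)/6-31G(d)//B3LYP-D3(BJ)/def2-SVP in the gas phase and a -6.7 kcal/mol reaction energy in electronic energy between the separate, relaxed molecules of the two sides at B3LYP-D3(BJ)/def2-TZVP//B3LYP-D3(BJ)/def2-SVP in the gas phase. The closing level of the series yields a -6.0 kcal/mol reaction energy in electronic energy between the separate, relaxed molecules of the two sides at M06-2X/6-311+G(d,p)//B3LYP-D3(BJ)/def2-SVP in the gas phase.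

That leaves the barriers set against the geometry's own level, taken in the same order. What does the dispersion term contribute to the saddle point? At B3LYP-D3(BJ)/def2-SVP, in electronic energy, the D3(BJ) dispersion term lowers the barrier, counted from the separated molecules, by 4.3 kcal/mol. For the exchange of basis set, from B3LYP-D3(BJ)/def2-SVP to B3LYP-D3(BJ)/6-31G(d)//B3LYP-D3(BJ)/def2-SVP the barrier, counted from the separated molecules, rises by 3.1 kcal/mol; both barriers are in electronic energy in the gas phase. For the second exchange, from B3LYP-D3(BJ)/def2-SVP to B3LYP-D3(BJ)/def2-TZVP//B3LYP-D3(BJ)/def2-SVP the barrier, counted from the separated molecules, rises by 4.6 kcal/mol; both barriers are in electronic energy in the gas phase. For the closing level of the series, from B3LYP-D3(BJ)/def2-SVP to M06-2X/6-311+G(d,p)//B3LYP-D3(BJ)/def2-SVP the barrier, counted from the separated molecules, rises by 8.4 kcal/mol; both barriers are in electronic energy in the gas phase.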